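What can the drawing alone vouch for? Here it is: `O=[C:9]1[CH2:8][CH:4]=[C:5]1c1ccncc1>>O=[C:9]=[C:5](c1ccncc1)[CH:4]=[CH2:8]`. C9 carries the carbonyl oxygen. C5, its neighbour on one side, carries the pyridine ring, and C4 beside it carries one hydrogen. C8 is a methylene group, bonded to both C9 and C4. The reactant as drawn holds a four-membered ring, and the product as drawn holds no such ring.

Which bonds must change? C9-C8 breaks. C9-C5 rises to a double bond, C4-C8 rises to a double bond, and C5-C4 drops to a single bond. As drawn, from left to right, this step is an electrocyclic ring opening of a cyclobutenone to a vinylketene.

The saddle point and the minima on both sides were optimised at B3LYP-D3(BJ)/def2-SVP, and every other level here is a single point on those structures. What has to be known before anyone quotes a barrier for this step? At which level does it stand, and what becomes of the number at each of the others? Barriers are counted from the reactant at its lowest located minimum; unless something else is named they are given in electronic energy, in the gas phase, at B3LYP-D3(BJ)/def2-SVP.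

Take first the change of basis set alone: in electronic energy in the gas phase, the change from B3LYP-D3(BJ)/def2-SVP to B3LYP-D3(BJ)/def2-TZVP//B3LYP-D3(BJ)/def2-SVP lowers the barrier, counted from the reactant at its lowest located minimum, by 1.8 kcal/mol. What of a second functional? With its first basis set, in electronic energy in the gas phase, the change from B3LYP-D3(BJ)/def2-SVP to M06-2X/6-31G(d)//B3LYP-D3(BJ)/def2-SVP raises the barrier, counted from the reactant at its lowest located minimum, by 3.9 kcal/mol. With its second basis set, in electronic energy in the gas phase, the change from B3LYP-D3(BJ)/def2-SVP to M06-2X/def2-TZVP//B3LYP-D3(BJ)/def2-SVP raises the barrier, counted from the reactant at its lowest located minimum, by 1.9 kcal/mol. One functional remains: in electronic energy in the gas phase, the change from B3LYP-D3(BJ)/def2-SVP to ωB97M-V/def2-TZVP//B3LYP-D3(BJ)/def2-SVP raises the barrier, counted from the reactant at its lowest located minimum, by 2.6 kcal/mol.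

A shift is only a difference, and the careful reader wants the barriers themselves, in the same order of levels. Keeping the structures of the saddle point and of the minima on both sides as B3LYP-D3(BJ)/def2-SVP gave them, the barrier in electronic energy above the reactant at its lowest located minimum in the gas phase is 25.7 kcal/mol at B3LYP-D3(BJ)/def2-SVP, 24.0 kcal/mol at B3LYP-D3(BJ)/def2-TZVP, 29.6 kcal/mol at M06-2X/6-31G(d), 27.7 kcal/mol at M06-2X/def2-TZVP and 28.3 kcal/mol at ωB97M-V/def2-TZVP.

And the two sides of the step, the ring and the open chain: how do they stand against each other at each of these levels? Taken from ring to chain, the calculation opens with a reaction energy in electronic energy between the separate, relaxed molecules of the two sides at B3LYP-D3(BJ)/def2-SVP in the gas phase that comes to 0.3 kcal/mol. Beside it stands a reaction energy in electronic energy between the separate, relaxed molecules of the two sides at B3LYP-D3(BJ)/def2-TZVP//B3LYP-D3(BJ)/def2-SVP in the gas phase that comes to -2.5 kcal/mol. The second functional brings a reaction energy in electronic energy between the separate, relaxed molecules of the two sides at M06-2X/6-31G(d)//B3LYP-D3(BJ)/def2-SVP in the gas phase that comes to 3.1 kcal/mol, and with its other basis set a reaction energy in electronic energy between the separate, relaxed molecules of the two sides at M06-2X/def2-TZVP//B3LYP-D3(BJ)/def2-SVP in the gas phase that comes to -0.6 kcal/mol. The remaining level closes the series with a reaction energy in electronic energy between the separate, relaxed molecules of the two sides at ωB97M-V/def2-TZVP//B3LYP-D3(BJ)/def2-SVP in the gas phase that comes to 1.4 kcal/mol.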